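`O[C@@H]1[C@@H](CO)C[C@@H](Nc2c(-c3cc4c([nH]3)cccc4)[c:5](nc(n2)N)[Cl:7])[C@@H]1O.C[NH:6]C`

Two bonds have to change, C5-N6 and C5-Cl7, in `O[C@@H]1[C@@H](CO)C[C@@H](Nc2c(-c3cc4c([nH]3)cccc4)[c:5](nc(n2)N)[Cl:7])[C@@H]1O.C[NH:6]C>>c1ccc2c(cc([nH]2)-c2[c:5](nc(N)nc2N[C@H]2[C@@H]([C@H](O)[C@H](C2)CO)O)[NH+:6](C)C)c1.[Cl-:7]`. The substrate holds a six-membered ring with two ring nitrogens. One carbon of that ring is C5, which bears Cl7. The dimethylamine carries two methyl groups and one hydrogen on N6. Between the two sides of the drawing, C5-N6 forms and C5-Cl7 breaks. In the product N6 keeps its hydrogen and has a formal positive charge, and Cl7 stands apart as chloride. Nothing else in the drawing changes its bonds.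

The change drawn is an attack of a neutral amine at a chlorine-bearing heteroaryl carbon.

What has to be known before anyone quotes "the barrier" of this step? Which kind of energy is meant, and what serves as its zero? A sceptic fixes the terms before any number: energies are gas-phase electronic energy, measured from the separate molecules, unless noted. Both energies and geometries are those of OrbMol v2, which is a neural network potential.

On those terms the saddle point carries a barrier of 12.2 kcal/mol above the isolated molecules, in electronic energy. Is bare electronic energy the whole answer? The next kind of energy on hand is free energy, and its treatment of soft vibrations needs a definition. In the treatment after Grimme, each vibration's entropy lies between that of a harmonic oscillator and that of a free rotor, the softer the vibration the closer to the rotor, while zero-point energy and enthalpy stay harmonic. In free energy (298 K, 1 atm, Grimme's treatment of low modes), the barrier counted from the isolated molecules is 14.6 kcal/mol higher than in electronic energy. The saddle point now carries a barrier of 26.8 kcal/mol above the separate molecules, in free energy. The barrier comes from one initial conformer.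

The zero needs the same scrutiny. Does the count begin with the substrate and the dimethylamine apart, or with the two held together as a pair? The second choice yields a barrier of 17.6 kcal/mol above the complex of the two partners, in electronic energy. Counting from the two partners' complex instead of the separated molecules puts 5.4 kcal/mol on the electronic barrier. The same saddle point also carries a barrier of 20.6 kcal/mol above the partners' complex, in free energy.

What lies on the product side?

This step shows a -17.8 kcal/mol reaction energy from one end of the path to the other, with the products together as an ion pair (from the complex, not from the isolated molecules), in electronic energy. The potential mimics ωB97M-V in def2-TZVPD. The energy of the saddle point was lowered by three tenths of a kcal/mol, a correction fitted to DFT on related steps.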